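The alcohol `[CH3:4][OH:8]` carries a hydroxyl group, O8 with its hydrogen H8, on its only carbon, C4, and C4 also holds three hydrogens, among them H4. The imine `[CH2:3]=[N:9]c1cccc(Cl)c1` has a methylene end, C3, double-bonded to N9, and N9 stands directly on a benzene ring whose chlorine is meta to it. C3 holds two hydrogens and N9 holds none.

As drawn, the reaction is `[CH3:4][OH:8].Clc1cccc([N:9]=[CH2:3])c1>>[CH2:4]=[O:8].Clc1cccc([NH:9][CH3:3])c1`. The step drawn here, read from left to right, is an uncatalysed transfer of two hydrogens from an alcohol to an imine.

Read across the arrow, H4 goes from C4 to C3, and H8 goes from O8 to N9. Both hydrogens leave one molecule and both arrive on the other, on the two atoms of the C3-N9 bond. Two bonds form, H4-C3 and H8-N9, and two break, H4-C4 and O8-H8. C4-O8 rises to a double bond and C3-N9 drops to a single bond. On the right-hand side, O8 holds no hydrogen, N9 holds the former H8, C3 holds three hydrogens, one of them the former H4, and C4 keeps two. The ring and its chlorine take part in none of these changes.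

Barriers are counted from the complex of the two partners; unless something else is named they are given in electronic energy, in the gas phase, at B3LYP-D3(BJ)/def2-SVP. By bond order is meant the Wiberg bond order in the IAO basis.

The atoms to watch are H4 and H8, each with its old and its new neighbour. The bonds that hold them are H4-C4 and O8-H8 on the alcohol side, H4-C3 and H8-N9 on the imine side. 1% into the stretch of the path in which the bonds change, the electronic energy at B3LYP-D3(BJ)/def2-SVP in the gas phase stands at 10.4 kcal/mol above the complex of the two partners; H4-C3 is 1.97 Å long (bond order 0.05), H8-N9 is 1.66 Å long (0.14), H4-C4 is 1.11 Å long (0.91), O8-H8 is 0.99 Å long (0.74).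

Where on that stretch does the transition state lie? The transition state comes at 50% of the stretch of the path in which the bonds change.

How far have the four bonds come there? The four forming and breaking bonds have made 50% of their change in bond order at the transition state, on average: by that measure (under 40% early, over 60% late) it is central; where it lies on the way, in per cent of the stretch, is another measure.

How high does the transition state stand? The calculation finds a 29.1 kcal/mol barrier in electronic energy above the complex of the two partners at B3LYP-D3(BJ)/def2-SVP in the gas phase. Beside it stands a 35.7 kcal/mol barrier in electronic energy above the complex of the two partners at ωB97M-V/def2-TZVP//B3LYP-D3(BJ)/def2-SVP in the gas phase.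

Along the path the bonds change in one stage. The next bonds to look at are H4-C3 and H8-N9, the two that form in this step. 74% into the stretch of the path in which the bonds change, the electronic energy at B3LYP-D3(BJ)/def2-SVP in the gas phase stands at 16.4 kcal/mol above the complex of the two partners; H4-C3 is 1.17 Å long (bond order 0.77), H8-N9 is 1.03 Å long (0.77), H4-C4 is 1.63 Å long (0.17), O8-H8 is 1.56 Å long (0.12).

The point at 74% of that stretch is not the path's end: its energy stands 22.5 kcal/mol above the minimum at the product end of the path. For the whole step there is a -6.1 kcal/mol reaction energy in electronic energy between the minima at the two ends of the path at B3LYP-D3(BJ)/def2-SVP in the gas phase.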